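What the forecaster had: the structures, the bonds that change, the level, the medium and the question. What it lacked: every number of the calculation.

The drawn reaction is `C[CH2:1][OH:5].CC(C)[C:2](C1CC1)=[O:7]>>C[CH:1]=[O:5].CC(C)[C@H:2](C1CC1)[OH:7]`. The step drawn here, read from left to right, is an uncatalysed transfer of two hydrogens from an alcohol to a carbonyl group. Partner A is `C[CH2:1][OH:5]`, which bears C1, H1, H5 and O5, and partner B is `CC(C)[C:2](=[O:7])C1CC1`, which bears C2 and O7. Reading the drawing: C1 carries a methyl group, H1 and O5, and O5 carries H5. C2 sits between an isopropyl group and a cyclopropyl group and is double-bonded to O7. So H1 must go from C1 to C2 and H5 from O5 to O7, while C1-O5 rises to a double bond and C2-O7 drops to a single bond.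

The forecaster reasoned that with no metal or base present the two hydrogens would have to migrate in one motion. It argued that the hydride-like motion would pass through a bent, weakly bonded arrangement, and that the proton shift would only partly compensate. The forecaster thought the groups on C2 would make matters worse. It reasoned that the cyclopropyl group would donate into the carbonyl and leave the ketone less eager to accept the hydride. The methyl group on C1 should help a little at the departure of the hydride. The forecaster concluded that the net push on the barrier would be upward.

It judged that the two sides of the step would be close to balanced in energy. It inferred that the transition state should be central. The forecaster expected H1-C1 to be stretched and still clearly unbroken there. It reasoned that the proton transfer would be easier and would run somewhat ahead in the geometry, with O5-H5 stretched as well.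

Now to the calculation. What follows is electronic energy at ωB97X-D/def2-TZVP on geometries from B3LYP-D3(BJ)/def2-SVP in the gas phase, with each barrier counted from the separated molecules, wherever nothing else is named. Keeping the structures of the saddle point and of the minima on both sides as B3LYP-D3(BJ)/def2-SVP gave them, the barrier in electronic energy above the separated molecules in the gas phase is 21.9 kcal/mol at B3LYP-D3(BJ)/def2-SVP, 25.5 kcal/mol at B3LYP-D3(BJ)/6-31G(d), 29.3 kcal/mol at M06-2X/6-311+G(d,p), 30.4 kcal/mol at ωB97M-V/def2-TZVP and 29.0 kcal/mol at ωB97X-D/def2-TZVP. The blind forecast of 45.0 kcal/mol for the barrier in electronic energy above the separated molecules at ωB97X-D/def2-TZVP//B3LYP-D3(BJ)/def2-SVP in the gas phase proved 16.0 kcal/mol too high.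

Across the whole step the calculation has a 6.5 kcal/mol reaction energy between the separate, relaxed molecules of the two sides, in electronic energy at ωB97X-D/def2-TZVP//B3LYP-D3(BJ)/def2-SVP in the gas phase. At this level, and between the separate molecules, the step is more uphill than the near balance that the forecaster expected. Split at the saddle point, the electronic distortion energy of partner A at B3LYP-D3(BJ)/def2-SVP in the gas phase, 50.8 kcal/mol, is larger than that of partner B, 18.0 kcal/mol. The other term is an electronic interaction energy of -46.9 kcal/mol between the two distorted partners at the transition state at B3LYP-D3(BJ)/def2-SVP in the gas phase.

Next, the shape of the saddle point, which has a single imaginary frequency of 1448i cm-1. The carbon side opens with H1-C1 at 1.11 Å at the reactant end of the path and comes to H1-C1 at 1.34 Å at the transition state. The forecast of 1.38 Å for H1-C1 proved 0.04 Å too long, which counts as a hit. The oxygen side opens with O5-H5 at 0.97 Å at the reactant end of the path and comes to O5-H5 at 1.22 Å at the transition state. The forecast of 1.20 Å for O5-H5 proved 0.02 Å too short, which counts as a hit. On the receiving atoms the same structure has H1-C2 at 1.34 Å and H5-O7 at 1.17 Å.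

Charges are IAO charges and bond orders are Wiberg bond orders in the IAO basis, at B3LYP-D3(BJ)/def2-SVP. On charge, partner A has given up 0.18 e of charge at the transition state, and partner B has taken up 0.18 e of charge at the transition state.

How far has each bond come? On the departing side, H1-C1 has covered 50% of the way to its product bond order at the transition state, and O5-H5 has covered 53% of the way to its product bond order. On the receiving side, H1-C2 has covered 49% of the way to its product bond order, and H5-O7 has covered 54% of the way to its product bond order. On average the four forming and breaking bonds stand at 52% of their change in bond order. The blind forecast that the transition state would be central holds: the saddle point is central.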